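In the diazo compound `CC[C:2](C)=[N+:9]=[N-:8]`, C2 carries a methyl group and an ethyl group and is bound to N9, which bears the formal positive charge; the terminal N8 bears the formal negative charge. In the alkyne `c1cc(C[C:3]#[CH:5])co1`, the two triple-bonded carbons differ: C3 bears a methylene group that links it to a furan ring, and C5 bears a hydrogen atom. No atom of the furan ring belongs to the bonds that change as drawn.

The step as drawn is `CC[C:2](C)=[N+:9]=[N-:8].c1cc(C[C:3]#[CH:5])co1>>CC[C@@:2]1(C)[N:9]=[N:8][CH:5]=[C:3]1Cc1ccoc1`. The step drawn here, read from left to right, is a 1,3-dipolar cycloaddition of a diazo compound to an alkyne. Two bonds form, C2-C3 and N8-C5, and each joins one end of the diazo unit to one end of the triple bond. The two carbon-substituted atoms C2 and C3 thus become neighbours, and the hydrogen-bearing C5 becomes the neighbour of N8. C2-N9 drops to a single bond, and C3-C5 drops to a double bond. The three atoms of the diazo unit and the two alkyne carbons make up the new ring of the drawn product, five atoms in all. The formal charges are gone from that product, and C2 there holds four different groups: the methyl group, the ethyl group, N9 and C3.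

Before any energy enters, a word on conventions: energies are given in electronic energy at B3LYP-D3(BJ)/def2-SVP in the gas phase and a barrier is counted from the complex of the two partners, unless something else is named. Likewise, by bond order is meant the Wiberg bond order in the IAO basis, by charge the IAO charge.

The atoms to look at along the path are C2 and C3 in one pair, N8 and C5 in the other. 3% into the stretch of the path in which the bonds change, the electronic energy at B3LYP-D3(BJ)/def2-SVP in the gas phase stands at 9.4 kcal/mol above the complex of the two partners; C2-C3 is 2.66 Å long (bond order 0.06), N8-C5 is 2.57 Å long (0.07).

Where on the way does the transition state lie? 31% of the stretch of the path in which the bonds change lies before the transition state.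

How high is that transition state? In the calculation, it carries a 16.2 kcal/mol barrier at B3LYP-D3(BJ)/def2-SVP in the gas phase, in electronic energy, above the complex of the two partners. Beside it stands an 18.0 kcal/mol barrier at ωB97M-V/def2-TZVP//B3LYP-D3(BJ)/def2-SVP in the gas phase, in electronic energy, above the complex of the two partners.

How far has the making of the new bonds come at that point? At the transition state the two forming bonds stand, on average, at 25% of their change in bond order; under 40% counts as early and over 60% as late, so it is early; the per cent of the stretch measures something else, the place on the way. Along the path the bonds change in one stage.

How do C2-C3 and N8-C5 stand once the energy lies beneath that of the complex? 73% into the stretch of the path in which the bonds change, the electronic energy at B3LYP-D3(BJ)/def2-SVP in the gas phase stands at 13.7 kcal/mol below the complex of the two partners; C2-C3 is 1.81 Å long (bond order 0.82), N8-C5 is 1.86 Å long (0.77). At 73% of that stretch the path is not yet at its end: the energy there lies 37.1 kcal/mol above the minimum at the product end of the path. The step as a whole carries a -50.8 kcal/mol reaction energy at B3LYP-D3(BJ)/def2-SVP in the gas phase, in electronic energy, between the minima at the two ends of the path.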